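The reaction as drawn is `C[C@@H:3](c1ncco1)[OH:6].C/[CH:1]=[N:7]/C>>C[C:3](c1ncco1)=[O:6].C[CH2:1][NH:7]C`. The step drawn here, read from left to right, is an uncatalysed transfer of two hydrogens from an alcohol to an imine.

The alcohol is `C[C@H:3]([OH:6])c1ncco1`. Its carbon C3 carries four different groups: a methyl group, the hydroxyl oxygen O6, the hydrogen H3 and an oxazole ring, and the drawing fixes the configuration at this centre. The oxazole ring is attached through the carbon that stands between its ring oxygen and its ring nitrogen. That ring has five members. O6 is bonded to C3 and to the hydrogen H6.

The imine is `C/[CH:1]=[N:7]/C`. Its double bond joins C1 to N7. C1 carries a methyl group and one hydrogen, N7 carries a methyl group and no hydrogen, and the two methyl groups are drawn on opposite sides of the double bond. Neither molecule has a formal charge.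

The two hydrogens that change partners sit on neighbouring atoms of the alcohol, and they end on neighbouring atoms of the imine: the former H3 on C1 and the former H6 on N7. H3-C3 breaks and H3-C1 forms; O6-H6 breaks and H6-N7 forms. C3-O6 rises to a double bond, and C1-N7 drops to a single bond. The oxazole ring and the methyl groups keep their bonds as drawn, and no bond joins the two carbon frameworks.

On the right stand two molecules. In the ketone `C[C:3](=[O:6])c1ncco1`, C3 bears the methyl group, the oxazole ring and a carbonyl oxygen, and it is no longer a stereocentre. In the secondary amine `C[CH2:1][NH:7]C`, C1 bears two hydrogens and a methyl group, and N7 bears the former H6, a methyl group and C1.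

Both barriers count from the separated molecules, at B3LYP-D3(BJ)/def2-SVP in the gas phase, with geometries and harmonic frequencies of that level; in this class two molecules meet at the saddle point.

Vibrations keep half a quantum each even at absolute zero: the zero-point energy; its change on the way to the saddle point goes into the barrier.

A correction of -1.7 kcal/mol leads from 18.4 kcal/mol in electronic energy to 16.7 kcal/mol with zero-point energy.

In the 76 reactions counted for this class the median correction is -1.3 kcal/mol, four in five from -2.0 kcal/mol to -0.7 kcal/mol.

A margin of 0.7 kcal/mol around the electronic barrier less 1.3 kcal/mol took in at least four in five of these reactions: keep it for a further reaction.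

18.4 kcal/mol less 1.3 kcal/mol leaves 17.1 kcal/mol; computed: 16.7 kcal/mol; the gap, 0.4 kcal/mol, lies inside the margin. B3LYP-D3(BJ)/def2-SVP puts this step's electronic barrier too low: on the same geometries ωB97M-V/def2-TZVP gives 29.2 kcal/mol.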